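Read as drawn, the two reactants leave few groups near the reacting atoms. The dipole `C[C:7]#[N+:2][CH2-:8]` is a chain of three reacting atoms: C8 is a methylene end with a formal negative charge, N2 in the middle has the formal positive charge, and C7 bears a methyl group. The alkyne `C[C:9]#[C:3]Br` has two reacting carbons, C9 with a methyl group and C3 with the bromine atom. The two ends of each reactant thus differ in their substitution, and the two molecules can meet in two orientations.

In the orientation named bromo-bearing carbon at unsubstituted carbon, written `C[C:7]#[N+:2][CH2-:8].C[C:9]#[C:3]Br>>C[C:7]1=[N:2][CH2:8][C:3](Br)=[C:9]1C`, the bonds C7-C9 and C8-C3 form and the ring `CC1=NCC(Br)=C1C` results, with bromine next to the ring methylene. In the orientation named bromo-bearing carbon at substituted carbon, written `C[C:7]#[N+:2][CH2-:8].C[C:9]#[C:3]Br>>C[C:7]1=[N:2][CH2:8][C:9](C)=[C:3]1Br`, the bonds C7-C3 and C8-C9 form and the ring is `C[C:7]1=[N:2][CH2:8][C:9](C)=[C:3]1Br`, with bromine next to the methyl-bearing C7. Both products are rings of five atoms. In both the alkyne triple bond is drawn as a double bond in the product, and so is the dipole's C7-N2 triple bond.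

From the structures alone, the forecaster reasoned that the methylene end C8 would be the nucleophilic terminus of the dipole (probably a mistake, since in a simple nitrile ylide that is usually the nitrile carbon, here C7) and would lead the approach. On the forecaster's premise, the choice of orientation should then depend on which alkyne carbon accepts C8. The forecaster argued that bromine would pull electron density from C3 and would concentrate the empty frontier orbital there, while the methyl group was thought to make C9 unattractive to an incoming carbanion. The forecaster judged that the spatial demands of the two arrangements would differ little. The forecaster expected that the path joining C8 to C3 would have the lower barrier, by a small margin.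

For the energies a convention is needed: the level is ωB97M-V/def2-TZVP//B3LYP-D3(BJ)/def2-SVP in the gas phase and the energies are given in electronic energy, unless something else is named; a barrier is counted from the separated molecules. On the two barriers, the blind forecast that the bromo-bearing carbon at unsubstituted carbon path would have the lower barrier does not hold: the barrier in electronic energy above the separated molecules at ωB97M-V/def2-TZVP//B3LYP-D3(BJ)/def2-SVP in the gas phase on the bromo-bearing carbon at substituted carbon path, 9.1 kcal/mol, and that on the bromo-bearing carbon at unsubstituted carbon path, 8.9 kcal/mol, are about the same. Set against each other, the barrier in electronic energy above the separated molecules at ωB97M-V/def2-TZVP//B3LYP-D3(BJ)/def2-SVP in the gas phase of the bromo-bearing carbon at unsubstituted carbon path and that of the bromo-bearing carbon at substituted carbon path lie 0.2 kcal/mol apart, which counts as about the same. As to a ranking, the bromo-bearing carbon at unsubstituted carbon path and the bromo-bearing carbon at substituted carbon path lie too close to name a winner. The geometry's own level allows a second look, where the barrier in electronic energy above the separated molecules at B3LYP-D3(BJ)/def2-SVP in the gas phase on the bromo-bearing carbon at substituted carbon path, 6.1 kcal/mol, and that on the bromo-bearing carbon at unsubstituted carbon path, 6.5 kcal/mol, are about the same.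

The next question is how far the new bonds have come at each saddle point. A word on the measure belongs here: the bond orders are of Wiberg's kind, in the IAO basis, at B3LYP-D3(BJ)/def2-SVP. Where bromine ends up beside the methylene, C8-C3 has covered 18% of the way to its product bond order at the transition state of the bromo-bearing carbon at unsubstituted carbon path, and C7-C9 has covered 16% of the way to its product bond order. The calculation's reading of this pair is that C8-C3 and C7-C9 are about equally far along at the transition state of the bromo-bearing carbon at unsubstituted carbon path. In the other orientation, C7-C3 has covered 18% of the way to its product bond order at the transition state of the bromo-bearing carbon at substituted carbon path, and C8-C9 has covered 15% of the way to its product bond order. Here too C7-C3 and C8-C9 are about equally far along at the transition state of the bromo-bearing carbon at substituted carbon path. On the place of the saddle points along the way from reactants to ring, the transition state is early in both paths. Side by side, the two paths are about the same in the mean share of their change in bond order that the two forming bonds have made and the synchronicity, all at the transition state.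

What remains is the energy of ring formation itself, from the separate reactants to each of the two isomeric rings. For this quantity the calculation finds that the reaction energy in electronic energy between the separate, relaxed molecules of the two sides at ωB97M-V/def2-TZVP//B3LYP-D3(BJ)/def2-SVP in the gas phase on the bromo-bearing carbon at substituted carbon path, -103.4 kcal/mol, and that on the bromo-bearing carbon at unsubstituted carbon path, -102.9 kcal/mol, are about the same.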